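`N[C:7](=[O:3])/[C:9](O)=[CH:5]/O`

Before any number is worth trusting, what has to happen to the bonds? C5-O3 forms, and this is the one new bond of the step. The drawn structures show three further changes. C9-C5 drops to a single bond, C7-C9 rises to a double bond, and C7-O3 drops to a single bond. The open-chain reactant `NC(=O)/C(O)=C/O`, with labels `N[C:7](=[O:3])/[C:9](O)=[CH:5]/O`, carries an amide carbonyl at C7 and a hydroxyl-bearing carbon C5 at the other end of the chain. The product `N[C:7]1=[C:9](O)[C@@H:5](O)[O:3]1` holds O3 and C5 joined. At the saddle point the reacting atoms C7, C9, C5 and O3 form a ring of four atoms.

What must be fixed before an energy can be quoted at all? A convention is needed, and here it is: barriers are counted from the minimum at the reactant end of the path; unless something else is named they are given in electronic energy, in the gas phase, at B3LYP-D3(BJ)/def2-SVP. The saddle point and the minima on both sides of it were optimised at B3LYP-D3(BJ)/def2-SVP, and every other level is a single point on those geometries.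

How high is the climb at the level of the geometries? The calculation gives a barrier of 56.4 kcal/mol in electronic energy above the minimum at the reactant end of the path at B3LYP-D3(BJ)/def2-SVP in the gas phase.

A sceptic then asks what the other levels return for this same saddle point. What does the same functional give once its dispersion term is left off? The calculation gives a barrier of 56.0 kcal/mol in electronic energy above the minimum at the reactant end of the path at B3LYP/def2-SVP//B3LYP-D3(BJ)/def2-SVP in the gas phase. What does a different functional with the triple-zeta basis give? The answer of the calculation is a barrier of 57.2 kcal/mol in electronic energy above the minimum at the reactant end of the path at M06-2X/def2-TZVP//B3LYP-D3(BJ)/def2-SVP in the gas phase. And the third functional? There the calculation yields a barrier of 54.6 kcal/mol in electronic energy above the minimum at the reactant end of the path at ωB97M-V/def2-TZVP//B3LYP-D3(BJ)/def2-SVP in the gas phase.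

Where does the closed product lie against the open reactant? The calculation gives a reaction energy of 47.6 kcal/mol in electronic energy between the minima at the two ends of the path at B3LYP-D3(BJ)/def2-SVP in the gas phase. With the dispersion term left off it gives a reaction energy of 46.9 kcal/mol in electronic energy between the minima at the two ends of the path at B3LYP/def2-SVP//B3LYP-D3(BJ)/def2-SVP in the gas phase. The second functional yields a reaction energy of 43.1 kcal/mol in electronic energy between the minima at the two ends of the path at M06-2X/def2-TZVP//B3LYP-D3(BJ)/def2-SVP in the gas phase. The third yields a reaction energy of 42.8 kcal/mol in electronic energy between the minima at the two ends of the path at ωB97M-V/def2-TZVP//B3LYP-D3(BJ)/def2-SVP in the gas phase.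

How much does the barrier move against the level of the geometries, taken in the same order? According to the calculation, going from B3LYP-D3(BJ)/def2-SVP to B3LYP/def2-SVP//B3LYP-D3(BJ)/def2-SVP, in electronic energy in the gas phase, moves the barrier, counted from the minimum at the reactant end of the path, by 0.5 kcal/mol, which counts as about the same. For the second functional, going from B3LYP-D3(BJ)/def2-SVP to M06-2X/def2-TZVP//B3LYP-D3(BJ)/def2-SVP, in electronic energy in the gas phase, moves the barrier, counted from the minimum at the reactant end of the path, by 0.8 kcal/mol, which counts as about the same. For the third, going from B3LYP-D3(BJ)/def2-SVP to ωB97M-V/def2-TZVP//B3LYP-D3(BJ)/def2-SVP, in electronic energy in the gas phase, lowers the barrier, counted from the minimum at the reactant end of the path, by 1.8 kcal/mol.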